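In `C[C:2](=O)[C:8](C)=[C:6](N)[NH2:9]>>C[C:2](=O)[NH2:9].C[C:8]#[C:6]N` the left side has an acetyl group and a methyl group on C8, and C6, the other end of the carbon-carbon double bond, carries two amino groups, one of them N9. This step is classed by the bonds that change in it: a carbon-nitrogen bond forms, a carbon-carbon bond breaks, a carbon-nitrogen bond breaks and a carbon-carbon double bond becomes a triple bond; the other members are steps that start from one molecule, taken from a public data set and computed anew, that share this pattern. In the steps of one class the same bonds change and the same ones share an atom; the members have at most 10 non-hydrogen atoms. The starting material is a ketone: C2 is its carbonyl carbon, with the oxygen and a methyl group on it, and its third neighbour is C8. The nitrogen N9 stands three bonds away from C2, along the chain through C6 and C8. One molecule goes in and two come out. The new bond is C2-N9. Two bonds break, C2-C8 and C6-N9, and C6-C8, drawn double on the left, becomes a triple bond. At the saddle point the reacting atoms C2, C8, C6 and N9 form a ring of four atoms. On the right, `C[C:2]([NH2:9])=O` is acetamide: C2 now bears N9 where it bore C8. The second product, `C[C:8]#[C:6]N`, is an aminopropyne: across the new triple bond, C8 bears its methyl group and C6 bears the remaining amino group. Barriers from the minimum at the reactant end of the path, in electronic energy, in the gas phase, on geometries optimised at B3LYP-D3(BJ)/def2-SVP. From M06-2X/def2-TZVP to ωB97M-V/def2-TZVP this step's barrier goes from 77.9 kcal/mol to 76.2 kcal/mol: by -1.7 kcal/mol. Its class, 56 steps computed alike, has a median of -1.4 kcal/mol for that change, with eight of ten from -2.4 kcal/mol to -0.4 kcal/mol: this step lies inside that span. What carries over to a next step computed alike is the barrier at M06-2X/def2-TZVP plus the class's median, with an allowance of 1.0 kcal/mol, as an estimate of the barrier at ωB97M-V/def2-TZVP: eight of ten or more of the counted steps lay inside. This step's own barriers, 77.9 kcal/mol at M06-2X/def2-TZVP and 76.2 kcal/mol at ωB97M-V/def2-TZVP, differ by 1.7 kcal/mol; adding the median gives 76.5 kcal/mol and leaves 0.3 kcal/mol: within the allowance. This step is itself among the 56 steps counted.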